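In `c1ccc([C:8]([CH:6]=[C:5]=[O:1])=[O:3])cc1.C[C:4](C(F)F)=[O:2]>>C[C@:4]1(C(F)F)[O:3][C:8](c2ccccc2)=[CH:6][C:5](=[O:1])[O:2]1` two bonds have to be made, O3-C4 and C5-O2, and no connection between atoms has to be broken. Every other change is a change of bond order. The left-hand molecule carries the ketene unit, with C5 double-bonded to both O1 and C6, and C6 joined by a single bond to C8, which holds the phenyl group and a ketone double bond to O3. Read along this backbone, O3, C8, C6 and C5 make a chain of four atoms. The other molecule is a ketone whose carbonyl carbon C4 bears a methyl group and a difluoromethyl group, and whose carbonyl oxygen is O2. C4 and O2 make a unit of two atoms, and the ends of the chain meet the ends of that unit: O3 goes to C4 and C5 goes to O2. Each new bond joins an oxygen to a carbon. The product holds a six-membered ring in the order C4, O3, C8, C6, C5, O2. Among the atoms named so far, four double bonds stand on the left of the arrow and two on the right. C8-C6 rises to a double bond, and O3-C8 drops to a single bond. C6-C5 drops to a single bond, and C5 bears O2 in the ring as well as O1, which makes an ester group of it. C4-O2 drops to a single bond, and C4 then carries four different groups: methyl, difluoromethyl, O3 and O2. The product is drawn with one configuration at that centre. No hydrogen changes place, and the phenyl group stays on C8. How high is the barrier to this change of bonds?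

Energies are electronic, at B3LYP-D3(BJ)/def2-SVP; the barrier is counted from the complex of the two partners; each number in a solvent rests on single points at the gas-phase geometries and is set against the gas phase; 0.5 kcal/mol or less counts as about the same. For this change of bonds the calculation gives a barrier of 6.9 kcal/mol in the gas phase. In acetonitrile the conductor-like model raises the barrier by 1.2 kcal/mol and SMD raises it by 0.7 kcal/mol. In toluene the conductor-like model raises the barrier by 0.7 kcal/mol and SMD raises it by 0.2 kcal/mol: the second counts as about the same as in the gas phase. Acetonitrile and toluene leave the barrier about where the other does, 0.5 kcal/mol apart, both in the conductor-like model. By charge is meant the IAO charge. The labelled atoms are the ketene oxygen O1, the carbonyl oxygen O2, the ketone oxygen O3, the carbonyl carbon C4, the ketene carbons C5 and C6, and the phenyl-bearing carbon C8; at them O3-C4 and C5-O2 form, C8-C6 rises to a double bond, O3-C8, C6-C5 and C4-O2 each drop to a single bond, and O1-C5 stands as a double bond on both sides of the arrow. The labelled atoms bear about as much charge, whatever its sign, at the transition state as at the reactant end of the path. Take 100 steps computed alike whose labelled atoms bear about as much charge, signs aside, at the transition state: acetonitrile in the conductor-like model lowers the barrier in 46 of them, leaves it about the same in 36 and raises it in 18; this step is among the 18 with the higher barrier; in SMD acetonitrile raises this step's barrier.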